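The step `CO[C+]([CH:8]=[CH2:1])[C:9](C)=[CH2:3]>>COC1=[C:9](C)[CH2:3][CH2:1][CH+:8]1` calls for one new bond, C1-C3, between the two methylene ends. In the same step C1-C8 drops to a single bond, and C9-C3 drops to a single bond. No bond is drawn as breaking outright. The drawn positive charge stands on the carbon that carries the methoxy group in the reactant and on C8 in the product. The drawn product holds a five-membered ring, and its one carbon-carbon double bond joins the methoxy-bearing carbon to the methyl-bearing carbon C9. The step drawn here, read from left to right, is a 4 pi electrocyclic ring closure of a pentadienyl cation.

How high is the barrier to this closure? What becomes of that height when the bare electronic energy gives way to other kinds of energy, and when the same geometries are evaluated at other levels of theory? And where, in energy, does the step end?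

Any number here needs its terms stated: unless something else is named, an energy here is an electronic energy at ωB97M-V/def2-TZVP on geometries from B3LYP-D3(BJ)/def2-SVP in the gas phase, and a barrier is counted from the reactant at its lowest located minimum. For the closure, the calculation arrives at a 15.2 kcal/mol barrier in electronic energy above the reactant at its lowest located minimum at ωB97M-V/def2-TZVP//B3LYP-D3(BJ)/def2-SVP in the gas phase.

The kinds of energy can now be taken in turn. Zero-point energy is the vibrational energy that a molecule retains even in its lowest vibrational state. Including it gives a 14.4 kcal/mol barrier in electronic energy with zero-point energy above the reactant at its lowest located minimum at ωB97M-V/def2-TZVP//B3LYP-D3(BJ)/def2-SVP in the gas phase. The same change can also be followed at the level that supplied the geometries. Going from electronic energy to electronic energy with zero-point energy at B3LYP-D3(BJ)/def2-SVP in the gas phase moves the barrier, counted from the reactant at its lowest located minimum, by 0.8 kcal/mol, which counts as about the same.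

Enthalpy comes next, and the calculation places it at a 13.9 kcal/mol barrier in enthalpy above the reactant at its lowest located minimum at ωB97M-V/def2-TZVP//B3LYP-D3(BJ)/def2-SVP in the gas phase. The comparison at the geometry level continues here. Going from electronic energy to enthalpy at B3LYP-D3(BJ)/def2-SVP in the gas phase lowers the barrier, counted from the reactant at its lowest located minimum, by 1.3 kcal/mol.

Free energy with harmonic vibrations comes to a 15.0 kcal/mol barrier in free energy (harmonic, 1 atm) above the reactant at its lowest located minimum at ωB97M-V/def2-TZVP//B3LYP-D3(BJ)/def2-SVP in the gas phase. Changing the standard state gives a 15.0 kcal/mol barrier in free energy (harmonic, 1 M) above the reactant at its lowest located minimum at ωB97M-V/def2-TZVP//B3LYP-D3(BJ)/def2-SVP in the gas phase. With the low modes treated after Grimme, the calculation has a 14.9 kcal/mol barrier in free energy (low modes after Grimme, 1 atm) above the reactant at its lowest located minimum at ωB97M-V/def2-TZVP//B3LYP-D3(BJ)/def2-SVP in the gas phase. The last kind of energy, with that treatment and the other standard state, stands at a 14.9 kcal/mol barrier in free energy (low modes after Grimme, 1 M) above the reactant at its lowest located minimum at ωB97M-V/def2-TZVP//B3LYP-D3(BJ)/def2-SVP in the gas phase. Going from electronic energy to free energy (low modes after Grimme, 1 M) at B3LYP-D3(BJ)/def2-SVP in the gas phase moves the barrier, counted from the reactant at its lowest located minimum, by 0.3 kcal/mol, which counts as about the same.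

The geometries now stay fixed while the electronic energy is evaluated anew. On the geometries optimised at B3LYP-D3(BJ)/def2-SVP, the saddle point's and those of the minima on both sides, the barrier in electronic energy above the reactant at its lowest located minimum in the gas phase comes to 14.8 kcal/mol at B3LYP-D3(BJ)/def2-SVP, 15.2 kcal/mol at B3LYP/6-31G(d), 15.7 kcal/mol at M06-2X/6-31G(d), 12.5 kcal/mol at PBE0-D3(BJ)/def2-SVP and 15.2 kcal/mol at ωB97M-V/def2-TZVP. Three of these levels can each be set against the level of the geometries. Of these, going from B3LYP-D3(BJ)/def2-SVP to B3LYP/6-31G(d)//B3LYP-D3(BJ)/def2-SVP, in electronic energy in the gas phase, moves the barrier, counted from the reactant at its lowest located minimum, by 0.4 kcal/mol, which counts as about the same. Likewise, going from B3LYP-D3(BJ)/def2-SVP to M06-2X/6-31G(d)//B3LYP-D3(BJ)/def2-SVP, in electronic energy in the gas phase, moves the barrier, counted from the reactant at its lowest located minimum, by 0.9 kcal/mol, which counts as about the same. For the third, going from B3LYP-D3(BJ)/def2-SVP to PBE0-D3(BJ)/def2-SVP//B3LYP-D3(BJ)/def2-SVP, in electronic energy in the gas phase, lowers the barrier, counted from the reactant at its lowest located minimum, by 2.3 kcal/mol.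

What remains is where the step leads. The closure has a reaction energy of -12.9 kcal/mol in electronic energy between the minima at the two ends of the path at B3LYP-D3(BJ)/def2-SVP in the gas phase. It also has a reaction energy of -13.7 kcal/mol in electronic energy between the minima at the two ends of the path at ωB97M-V/def2-TZVP//B3LYP-D3(BJ)/def2-SVP in the gas phase.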